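Which bonds have to be made and broken in `CCC[NH2+:5][BH3-:7].C1CC1[N:9]=[CH2:2]>>CCC[NH:5][BH2:7].C1CC1[NH:9][CH3:2]`? H5-N9 and H7-C2 form, while H5-N5 and B7-H7 break.

As drawn, from left to right, this step is a transfer of two hydrogens from an amine borane to an imine.

What does each molecule on the left carry at its reacting atoms? In the amine borane, N5 bears a straight propyl chain, H5 and a second hydrogen, and it carries the formal positive charge. B7 is bonded to N5, bears H7 and two other hydrogens, and carries the formal negative charge. In the imine, N9 bears a three-membered carbon ring and is joined by a double bond to C2, a methylene end.

Where do the two hydrogens end up? H5 passes from N5 to N9, and H7 passes from B7 to C2. C2-N9 drops to a single bond.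

What stands on the right? One product is a neutral molecule in which N5 bears the propyl chain and one hydrogen, and B7 bears two hydrogens; neither atom carries a formal charge. The other is an amine: N9 bears the three-membered ring, the former H5 and C2, and C2 is a methyl group with the former H7 among its three hydrogens.

By reaction energy is meant the difference between the separate, relaxed molecules of the two sides; the energies are electronic, in the gas phase; the geometries come from B3LYP-D3(BJ)/def2-SVP and stay the same at both levels. For this step the calculation gives a reaction energy of -28.8 kcal/mol at B3LYP-D3(BJ)/def2-SVP and of -27.4 kcal/mol at B3LYP-D3(BJ)/def2-TZVP; the shift is +1.4 kcal/mol. For this class (127 counted steps), the shift has a median of +1.1 kcal/mol, eight of ten from +0.5 kcal/mol to +1.8 kcal/mol; this step is among those counted and lies inside that span. For a further step of this class, the estimate of the reaction energy at B3LYP-D3(BJ)/def2-TZVP is the value at B3LYP-D3(BJ)/def2-SVP plus 1.1 kcal/mol; the margin is 0.7 kcal/mol (how far the span above reaches from its median); the margin is on the shift between the two levels alone, not on how accurate either level is. Applied to this step, the rule turns -28.8 kcal/mol into -27.7 kcal/mol (plus 1.1 kcal/mol), where B3LYP-D3(BJ)/def2-TZVP gives -27.4 kcal/mol, 0.3 kcal/mol away, inside the margin.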